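Question: which bonds change in the step `[H]/N=[C:8](/N)[N:7](N)/[C:1](N)=[CH:5]\C>>[H]/N=[C:8](/N)[CH:5](C)/[C:1](N)=[N:7]/N`, where does its barrier stand among the steps of its class, and what is to be allowed for on a next step of that class?

C8-C5 has to be made and N7-C8 has to be broken. A class means here the same pattern of bonds that form, break or change their order, between the same elements; its members are steps of two public data sets, computed anew.

Beside these two bonds, N7-C1 and C1-C5 change their order. The reactant holds no ring. Its chain runs through N7, a nitrogen with three single bonds: one to C8, one to C1 and one to an amino group. C8 bears no hydrogen and carries three nitrogens in all: N7, an amino group and an imino group, whose nitrogen bears one hydrogen. C1 carries an amino group of its own and stands in a double bond to C5. C5 bears one hydrogen and a methyl group. In the reactant C8 and C5 lie three bonds apart, at the two ends of the path C8, N7, C1, C5, so the new bond joins the ends of that path. At the saddle point these reacting atoms form a ring of four atoms. The step is a shift of C8, with its amino and imino groups, from N7 to C5; no hydrogen changes its place, and the bonds to the amino groups and the methyl group stay as drawn.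

New in the product is the bond from C5 to C8: C5 now bears C8, C1, its hydrogen and its methyl group. N7-C1 rises to a double bond, C1-C5 drops to a single bond, and N7 bears C1 and its amino group.

Both barriers are electronic energies in the gas phase, counted from the minimum at the reactant end of the path, on geometries from B3LYP-D3(BJ)/def2-SVP. Between M06-2X/def2-TZVP and ωB97M-V/def2-TZVP this step's barrier moves by -1.9 kcal/mol: from 46.6 kcal/mol to 44.7 kcal/mol. That move has a median of -1.6 kcal/mol in its class (196 steps computed alike) and runs from -2.2 kcal/mol to 0.0 kcal/mol in eight of ten: this step lies inside that span. For a next step of this class computed alike: add the class's median to the barrier at M06-2X/def2-TZVP and allow for 1.6 kcal/mol: in eight of ten or more of these steps the sum lay that near the barrier at ωB97M-V/def2-TZVP. For this step the sum is 45.0 kcal/mol and the barrier at ωB97M-V/def2-TZVP 44.7 kcal/mol: 0.3 kcal/mol apart, within the allowance; taken as it is, the barrier at M06-2X/def2-TZVP misses that at ωB97M-V/def2-TZVP by 1.9 kcal/mol; this step is one of the 196 steps counted.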